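On the reacting carbons of `C[C@@:9]12[C@H](C(=O)C(F)(F)F)C[C@@H:1]([N:3]=[N:7]1)[N:6]=[N:5]2>>C[C:9]1=[N:7][N:3]=[CH:1]C[C@H]1C(=O)C(F)(F)F.[N:6]#[N:5]`, a methyl group sits on C9 and a hydrogen on C1; the ring carbon bonded to C9 carries a trifluoroacetyl group, and the ring carbon bonded to C1 is a methylene carbon. The step drawn here, read from left to right, is a retro-Diels-Alder loss of dinitrogen from the bicyclic adduct of an azine and an alkene.

The reactant `C[C@:9]12[N:7]=[N:3][C@H:1](C[C@H]1C(=O)C(F)(F)F)[N:6]=[N:5]2` is a bicycle with C9 and C1 as its bridgeheads, linked by three bridges of two atoms each. One bridge is N7 and N3, joined by a double bond; a second is N5 and N6, also joined by a double bond; the third holds the carbon with the trifluoroacetyl group and the methylene carbon. C9 is bonded to N7 and N5, and C1 is bonded to N3 and N6. Two bonds break, C9-N5 and N6-C1, and this frees N5 and N6 as dinitrogen `[N:6]#[N:5]`, in which N5-N6 is a triple bond. No atoms that stand apart in the reactant are joined in the products; what is new on the product side is a change of bond type within the remaining ring. C9-N7 rises to a double bond, C1-N3 rises to a double bond, and N3-N7 drops to a single bond. The second product `C[C:9]1=[N:7][N:3]=[CH:1]C[C@H]1C(=O)C(F)(F)F` is a six-membered ring of C9, N7, N3, C1, the methylene carbon and the carbon with the trifluoroacetyl group, and that last carbon is the one stereocentre drawn in it.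

The two levels differ in how the energy is computed, not in the structures: the geometries are those of B3LYP-D3(BJ)/def2-SVP; by reaction energy is meant the difference between the separate, relaxed molecules of the two sides; electronic energies in the gas phase are used throughout. For this step the calculation gives a reaction energy of -34.8 kcal/mol at B3LYP-D3(BJ)/def2-SVP and of -40.1 kcal/mol at B3LYP-D3(BJ)/def2-TZVP: a shift of -5.3 kcal/mol. Over 538 counted steps of this class, the same change of level shifts the reaction energy by -5.9 kcal/mol in the median, by -6.4 kcal/mol to -5.3 kcal/mol in eight of ten; this step is among those counted and lies at the upper end of that span. For a further step of this class, the reaction energy at B3LYP-D3(BJ)/def2-TZVP is estimated as the one at B3LYP-D3(BJ)/def2-SVP less 5.9 kcal/mol, allowing 0.6 kcal/mol, that span's farthest reach from its median; that margin is on the change of level alone. This step by the rule: -34.8 kcal/mol less 5.9 kcal/mol comes to -40.7 kcal/mol, where B3LYP-D3(BJ)/def2-TZVP gives -40.1 kcal/mol; the two values lie 0.6 kcal/mol apart, inside the margin.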